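Reading the groups off the drawing of `C[C:8](=O)/[C:9](N)=[CH:3]\[OH:6]>>C[C:8](=O)[OH:6].N[C:9]#[CH:3]`: C8 is the carbonyl carbon of an acetyl group, with its methyl group and its carbonyl oxygen; C9 carries an amino group and is joined to C8; C3 carries one hydrogen and the hydroxyl group whose oxygen is O6. The steps of one class all share one pattern of changing bonds between the same elements; in this step a carbon-oxygen bond forms, a carbon-carbon bond breaks, a carbon-oxygen bond breaks and a carbon-carbon double bond becomes a triple bond; the members are steps that start from one molecule, taken from a public data set and computed anew. In the steps of one class the same bonds change and the same ones share an atom; the members have at most 10 non-hydrogen atoms. The starting molecule is an open chain in which one carbon-carbon double bond, C9-C3, holds the amino group and the acetyl group at one end and the hydroxyl group at the other. As drawn, C8 and O6 stand on the same side of that double bond. The step splits this one molecule into two. O6 is handed from C3 to the carbonyl carbon: the C8-O6 bond forms and the C3-O6 bond breaks. The C8-C9 bond breaks in the same step and cuts the acetyl carbon from the chain. At the saddle point, C8, C9, C3 and O6 form a ring of four atoms. The products are acetic acid, where C8 now bears O6 as a hydroxyl group, and ethynamine, with a new C9-C3 triple bond that has the amino group on C9 and a hydrogen on C3. Geometries from B3LYP-D3(BJ)/def2-SVP; on them electronic energies in the gas phase, barriers from the minimum at the reactant end of the path. 78.2 kcal/mol at M06-2X/def2-TZVP, 75.6 kcal/mol at ωB97M-V/def2-TZVP: this step's barrier moves by -2.6 kcal/mol between the two. Among the 87 steps of its class computed alike the median move is -2.3 kcal/mol; between -3.5 kcal/mol and -1.5 kcal/mol lie eight of ten: this step lies inside that span. The barrier at M06-2X/def2-TZVP with the class's median added came within 1.2 kcal/mol of the barrier at ωB97M-V/def2-TZVP in eight of ten or more of these steps: allow for as much on a next step of the class. This step's own barriers, 78.2 kcal/mol at M06-2X/def2-TZVP and 75.6 kcal/mol at ωB97M-V/def2-TZVP, differ by 2.6 kcal/mol; once the median is added the distance is 0.3 kcal/mol (the sum: 75.9 kcal/mol): within the allowance. This step belongs to the 87 steps counted.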